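`N#CC[C:9]#[N+:7][S-:1].FC(F)(F)/[N:8]=[CH:3]/c1ccccc1`

Which bonds have to be made and broken among C9, N7, S1, N8 and C3 in `N#CC[C:9]#[N+:7][S-:1].FC(F)(F)/[N:8]=[CH:3]/c1ccccc1>>N#CC[C:9]1=[N:7][S:1][C@H:3](c2ccccc2)[N:8]1C(F)(F)F`?

As drawn, from left to right, this step is a 1,3-dipolar cycloaddition of a nitrile sulfide to an imine.

Two bonds form: C9-N8 and S1-C3. No bond is lost outright. N8-C3 drops to a single bond, and C9-N7, drawn triple on the left, is drawn double on the right.

What is the molecule that brings C9? The nitrile sulfide is a chain of three heavy reacting atoms, C9, N7 and S1. N7 bears a formal positive charge and S1 a formal negative charge. C9 carries a cyanomethyl group, a methylene whose other end is a cyano group.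

What is its partner? In the imine, N8 is doubly bonded to C3. A trifluoromethyl group stands on N8, while C3 carries a phenyl group and one hydrogen. The drawing places the trifluoromethyl and phenyl groups on opposite sides of the double bond.

What stands on the right? The product is a single neutral molecule built on a five-membered ring, with the atoms in the order C9, N7, S1, C3, N8. The formal charges of the nitrile sulfide are absent from it.

What surrounds the reacting atoms in that ring? N8 has three single bonds, to C3, to C9 and to the trifluoromethyl carbon. S1 is bonded to N7 and C3. C3 has four different neighbours, S1, N8, the phenyl carbon and hydrogen, and it is drawn as a stereocentre with one defined configuration.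

Electronic energies in the gas phase are used throughout; reaction energies are differences between the separate, relaxed molecules of the two sides; the geometries come from B3LYP-D3(BJ)/def2-SVP and stay the same at both levels.

At B3LYP-D3(BJ)/def2-SVP this step's reaction energy is -41.1 kcal/mol; at B3LYP-D3(BJ)/def2-TZVP it is -35.2 kcal/mol: a shift of +5.9 kcal/mol.

Among the 69 steps counted for this class, the median shift is +5.1 kcal/mol and eight of ten fall between +3.6 kcal/mol and +6.6 kcal/mol; among those counted, this step lies inside that span.

On a further step of the class, the estimate of the reaction energy at B3LYP-D3(BJ)/def2-TZVP is the value at B3LYP-D3(BJ)/def2-SVP plus 5.1 kcal/mol, allowing 1.5 kcal/mol, that span's farthest reach from its median; it is the shift's spread that the margin measures: how near either level comes to the true value is another matter.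

On this step: -41.1 kcal/mol plus 5.1 kcal/mol gives -36.0 kcal/mol, where B3LYP-D3(BJ)/def2-TZVP gives -35.2 kcal/mol; the two values lie 0.8 kcal/mol apart, inside the margin. B3LYP-D3(BJ)/def2-TZVP puts this step's reaction energy too high: on the same geometries ωB97M-V/def2-TZVP gives -46.6 kcal/mol.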